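`CO[C:11]1=[CH:1][C@@H:6]2[CH:7]=[CH:5][C@@:2]1(C)[C:8](=O)[O:9]2>>CO[c:11]1[c:2](C)[cH:5][cH:7][cH:6][cH:1]1.O=[C:8]=[O:9]`

`C[C@:2]12[CH:5]=[CH:7][C@H:6]([O:9][C:8]1=O)[CH:1]=[C:11]2CO>>C[c:2]1[cH:5][cH:7][cH:6][cH:1][c:11]1CO.O=[C:8]=[O:9]`

Read from left to right, both reactions drawn here are of one class: each is a retro-Diels-Alder loss of carbon dioxide from the bicyclic adduct of a 2-pyrone and an alkyne.

Common to the methoxy member and the hydroxymethyl member is the frame of the reactant: two bridgehead carbons linked by three bridges of two atoms each. Two of the bridges are carbon-carbon double bonds, C5-C7 and C11-C1; the third is the ester unit, made up of the carbonyl carbon C8 and the ring oxygen O9. The bridgehead C2 carries a methyl group and is bonded to C5, C11 and C8; the bridgehead C6 carries a hydrogen and is bonded to C7, C1 and O9. Two bonds break in each reaction, C2-C8 and C6-O9, and no new bond between atoms is drawn as forming. C8 and O9, with the carbonyl oxygen, leave as carbon dioxide, a product of both members. The six carbons C2, C5, C7, C6, C1 and C11 remain as a benzene ring, the other product. The one group that differs stands on C11: a methoxy group, bonded through its oxygen, in the methoxy member, and a hydroxymethyl group, bonded through its methylene carbon, in the hydroxymethyl member. C11 is bonded to C2, so the group sits next to an atom that loses a bond. In each benzene product it stands on the ring carbon beside the one bearing the methyl group.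

Both members' barriers are counted from the reactant at its lowest located minimum; the level B3LYP-D3(BJ)/def2-SVP and the gas phase apply to every barrier here; two barriers that lie 1.0 kcal/mol or less apart count as too close to call; each structure is optimised at B3LYP-D3(BJ)/def2-SVP, and the harmonic frequencies are computed on it at the same level; the free energies are for 298.15 K, each molecule taken as an ideal gas at 1 atm.

In electronic energy one finds a barrier of 12.4 kcal/mol for the methoxy member and of 14.0 kcal/mol for the hydroxymethyl member; the methoxy member's is the lower by 1.6 kcal/mol.

The methoxy member comes to a barrier of 10.7 kcal/mol in free energy, the hydroxymethyl member to one of 11.8 kcal/mol: the methoxy member has the lower barrier, by 1.1 kcal/mol.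

Between electronic energy and free energy the two barriers move by -1.7 kcal/mol (the methoxy member) and -2.2 kcal/mol (the hydroxymethyl member): the gap (the hydroxymethyl member's barrier less the methoxy member's) goes from +1.6 kcal/mol to +1.1 kcal/mol and so moves by 0.5 kcal/mol.

Across 329 counted pairs of 247 reactions in this class, a single barrier moves by a median of 1.9 kcal/mol, the gap of a pair by a median of 0.2 kcal/mol, signs left aside; eight of ten gaps stay within 0.4 kcal/mol; taken over the 129 pairs whose gap is called in electronic energy: the same order in free energy in 103, the other order in none, too close to call in 26; this pair is one of those counted.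

If a further pair of this class is in question, the gap in free energy is estimated as the gap in electronic energy, plus or minus 0.4 kcal/mol in eight cases of ten; the barriers themselves move at least twice as far: 1.9 kcal/mol in the median against 0.2 kcal/mol; none of these numbers says how accurate the harmonic treatment is.

This pair's gap moves by 0.5 kcal/mol, beyond the allowance of 0.4 kcal/mol; and the order stands: the lower barrier is the methoxy member's in electronic energy and in free energy.

How often such an estimate holds was counted on some computed cases of the class; for further cases it may hold less often.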